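Student: How high is the barrier for `c12OCC(=O)Nc1cc(CC=C)cc2-c1cc(C[CH:3]=[CH2:7])c2OCC(Nc2c1)=O.Fc1ccc(cc1)[C:9]#[N+:4][O-:6]>>[N:4]1=[C:9]([CH2:7][C@H:3]([O:6]1)Cc1cc(-c2cc(cc3c2OCC(=O)N3)CC=C)cc2NC(COc21)=O)c1ccc(F)cc1`, and how long are the two new bonds at its transition state?

Tutor: The forecaster thought first of the alkene. It judged the double bond between C3 and C7 unactivated, with only a benzylic methylene on C3. It reasoned that such an alkene should bring no strong electronic bias and no strong acceleration. The forecaster was given the drawings, the changing bonds, the method and what was asked, but no number. It thought nitrile oxides fairly reactive dipoles, since the linear dipole would only need to bend. The forecaster reasoned that the barrier should include a further cost, since stacking and other attraction between the partners would be lost on reorganising into the approach geometry. It pictured the nitrile oxide oxygen near a lactam hydrogen or an aromatic face before that reorganising. The forecaster reasoned that C7-C9 should be the shorter of the two new bonds at the saddle point, with terminal C7 meeting the carbon end of the dipole and giving the larger orbital overlap. It argued that C3-O6 should be longer, with the oxygen end more electronegative and its orbital coefficient smaller. It concluded with one value for the barrier and one length for each new bond.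

Now look at the drawn structures themselves. As drawn, the step is a cycloaddition of a nitrile oxide to a terminal alkene. In the product, C7 is bonded to C9 and C3 to O6, and C3, C7, C9, N4 and O6 make up one ring. C3-C7 turns into a single bond. In the reactants C9-N4 is drawn as a triple bond, and in the product as a double bond. The other allyl group is drawn unchanged on both sides.

Now we can put heights and distances on these pictures. Both energies and geometries come from the neural network potential OrbMol v2. The potential was built to copy ωB97M-V/def2-TZVPD. A small network taught on related steps at the potential's target DFT level corrected both geometries and energies. Throughout, the measure is gas-phase electronic energy, from the complex of both partners.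

Your first question concerned the height. The computation yields a 16.7 kcal/mol barrier. The blind forecast of 14.0 kcal/mol for the barrier proved 2.7 kcal/mol too low. The same step carries a -47.5 kcal/mol reaction energy between the path's two minima. One arrangement and conformer of the partners was followed, and a lower one may exist.

Your second question concerned the bonds. A word on terms comes before them: the charges and the Wiberg bond orders stem from GFN2-xTB. In the product the calculation yields C7-C9 measuring 1.51 Å in the path's last minimum and a C3-O6 distance of 1.45 Å at the product end of the path. The saddle point has C7-C9 with a bond order of 0.25 in the transition state and C3-O6 with a bond order of 0.17. In the same picture stand C3-C7 with a bond order of 1.70, C9-N4 with a bond order of 2.07 and N4-O6 with a bond order of 1.37. Turning to charge, the substrate has given up electron density at the saddle point, and the fluorophenyl nitrile oxide has taken up electron density at the transition state.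

Last come the distances you asked about. For the carbon-carbon bond the computed structure shows C7-C9 measuring 2.17 Å in the transition state. The forecast of 2.23 Å for C7-C9 lay 0.06 Å too long. The carbon-oxygen bond appears with C3-O6 at 2.34 Å in the transition state. The forecast of 2.45 Å for C3-O6 proved 0.11 Å too long.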